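The first reactant, `C[C:4]([NH2:2])=[O:8]`, carries a methyl group, the amino nitrogen N2 and the carbonyl oxygen O8 on its central carbon C4. The second, `C=[C:3](C)[CH2:5][NH2:1]`, has an alkene carbon C3 that bears a methyl group, a terminal methylene and the saturated carbon C5; C5 in turn holds the amine nitrogen N1, one of whose hydrogens is H1. With labels the step reads `C[C:4](=[O:8])[NH2:2].C=[C:3](C)[CH2:5][NH2:1]>>[NH:1]=[CH2:5].C=[C:3](C)[C:4](C)([OH:8])[NH2:2]`.

Reading across the arrow, C3-C4 forms and H1-O8 forms, while C5-C3 breaks and N1-H1 breaks. C5-N1 rises to a double bond and C4-O8 drops to a single bond. The amine fragment leaves as `C=N`, and the alkenyl group ends on the former carbonyl carbon in `C=[C:3](C)[C:4](C)([NH2:2])[OH:8]`, where C4 holds a hydroxyl group beside N2. At the saddle point six of the seven named atoms form a ring; N2 lies outside that ring.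

All stationary points of this case, the saddle point and the minima on both sides, were optimised at B3LYP-D3(BJ)/def2-SVP in the gas phase, and the remaining levels enter as single points on those geometries. How high is the barrier at the level of the geometries, and how different is the number at each of the others?

On conventions, energies are given in electronic energy at B3LYP-D3(BJ)/def2-SVP in the gas phase, unless something else is named, and a barrier is counted from the separated molecules. For the level of the optimisation the calculation finds a 63.2 kcal/mol barrier in electronic energy above the separated molecules at B3LYP-D3(BJ)/def2-SVP in the gas phase. The energy balance of the step is a reaction energy in electronic energy between the separate, relaxed molecules of the two sides at B3LYP-D3(BJ)/def2-SVP in the gas phase that comes to 31.3 kcal/mol.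

The next level keeps the basis set. It yields a 72.2 kcal/mol barrier in electronic energy above the separated molecules at B3LYP/def2-SVP//B3LYP-D3(BJ)/def2-SVP in the gas phase, and in electronic energy in the gas phase, the change from B3LYP-D3(BJ)/def2-SVP to B3LYP/def2-SVP//B3LYP-D3(BJ)/def2-SVP raises the barrier, counted from the separated molecules, by 9.0 kcal/mol. The accompanying balance is a reaction energy in electronic energy between the separate, relaxed molecules of the two sides at B3LYP/def2-SVP//B3LYP-D3(BJ)/def2-SVP in the gas phase that comes to 33.5 kcal/mol.

The third level gives a 71.1 kcal/mol barrier in electronic energy above the separated molecules at M06-2X/def2-TZVP//B3LYP-D3(BJ)/def2-SVP in the gas phase. Its balance is a reaction energy in electronic energy between the separate, relaxed molecules of the two sides at M06-2X/def2-TZVP//B3LYP-D3(BJ)/def2-SVP in the gas phase that comes to 27.8 kcal/mol. As for the shift against the level of the geometries, in electronic energy in the gas phase, the change from B3LYP-D3(BJ)/def2-SVP to M06-2X/def2-TZVP//B3LYP-D3(BJ)/def2-SVP raises the barrier, counted from the separated molecules, by 7.8 kcal/mol.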